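What stands on the reacting atoms of `COC(=O)[CH:9]=[N+:4]=[N-:6].O=[N+]([O-])[C:3]1=[CH:8]CCC1>>COC(=O)[C@@H:9]1[N:4]=[N:6][C@@H:8]2CCC[C@:3]12[N+](=O)[O-]`? C9 carries the ester group and one hydrogen, and it is joined to N4, which is joined to N6. C3 carries the nitro group and is doubly bonded to C8, which bears one hydrogen; both belong to a five-membered ring. Two bonds must form, C9-C3 and N6-C8. C3-C8 drops to a single bond, and C9-N4 drops to a single bond as well. The product contains a new five-membered ring of C9, N4, N6, C8 and C3.

As drawn, from left to right, this step is a 1,3-dipolar cycloaddition of a diazo compound to an alkene.

From these structures one would expect a good pairing between the diazo carbon and an alkene that the nitro group should make electron-poor. The forecaster reasoned that a fully substituted carbon at C3 should cost energy at the transition state. The forecaster thought the alkene in its ring would slow the approach further. The ester group on C9 should make the diazo compound somewhat less reactive. The forecaster expected a clearly downhill step, with new single bonds replacing pi bonds. It reasoned that lost conjugation at the nitro group and lost delocalization in the diazo unit should give some of that back. The new bicyclic framework should return some as well.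

What has to be known now is how high the saddle point stands, and by what measure. Here the level is ωB97M-V/def2-TZVP//B3LYP-D3(BJ)/def2-SVP in the gas phase, energies are told in electronic energy and a barrier is measured from the separated molecules, save where something else is named. The calculation gives a 15.0 kcal/mol barrier in electronic energy above the separated molecules at ωB97M-V/def2-TZVP//B3LYP-D3(BJ)/def2-SVP in the gas phase. The blind forecast of 17.0 kcal/mol for the barrier in electronic energy above the separated molecules at ωB97M-V/def2-TZVP//B3LYP-D3(BJ)/def2-SVP in the gas phase proved 2.0 kcal/mol too high, which counts as a hit.

Is bare electronic energy a sufficient measure, though? Once zero-point energy enters, the figure becomes a 16.5 kcal/mol barrier in electronic energy with zero-point energy above the separated molecules at ωB97M-V/def2-TZVP//B3LYP-D3(BJ)/def2-SVP in the gas phase. What about enthalpy? Here the answer is a 15.8 kcal/mol barrier in enthalpy above the separated molecules at ωB97M-V/def2-TZVP//B3LYP-D3(BJ)/def2-SVP in the gas phase.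

The free energy of activation is the difference in free energy between the saddle point and the starting molecules, the quantity that governs the rate of the step. Which free energy, though? The harmonic treatment yields a 30.4 kcal/mol barrier in free energy (harmonic, 1 atm) above the separated molecules at ωB97M-V/def2-TZVP//B3LYP-D3(BJ)/def2-SVP in the gas phase. Handling the low modes after Grimme yields a 30.9 kcal/mol barrier in free energy (low modes after Grimme, 1 atm) above the separated molecules at ωB97M-V/def2-TZVP//B3LYP-D3(BJ)/def2-SVP in the gas phase. Does the standard state matter? The harmonic route now comes to a 28.5 kcal/mol barrier in free energy (harmonic, 1 M) above the separated molecules at ωB97M-V/def2-TZVP//B3LYP-D3(BJ)/def2-SVP in the gas phase. The route after Grimme comes to a 29.0 kcal/mol barrier in free energy (low modes after Grimme, 1 M) above the separated molecules at ωB97M-V/def2-TZVP//B3LYP-D3(BJ)/def2-SVP in the gas phase.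

A sceptic must also ask what the choice of method does to the barrier. One set of structures, the saddle point and the minima on both sides as optimised at B3LYP-D3(BJ)/def2-SVP, gives a barrier in electronic energy above the separated molecules in the gas phase of 9.6 kcal/mol at B3LYP-D3(BJ)/def2-SVP, 8.9 kcal/mol at B3LYP-D3(BJ)/6-31G(d), 11.7 kcal/mol at M06-2X/6-31G(d), 14.9 kcal/mol at ωB97X-D/6-311+G(d,p) and 15.0 kcal/mol at ωB97M-V/def2-TZVP. Each method can then be set against the level of the geometry. For the first comparison, going from B3LYP-D3(BJ)/def2-SVP to B3LYP-D3(BJ)/6-31G(d)//B3LYP-D3(BJ)/def2-SVP, in electronic energy in the gas phase, moves the barrier, counted from the separated molecules, by 0.7 kcal/mol: the two values count as about the same. Next, going from B3LYP-D3(BJ)/def2-SVP to M06-2X/6-31G(d)//B3LYP-D3(BJ)/def2-SVP, in electronic energy in the gas phase, raises the barrier, counted from the separated molecules, by 2.1 kcal/mol. Finally, going from B3LYP-D3(BJ)/def2-SVP to ωB97X-D/6-311+G(d,p)//B3LYP-D3(BJ)/def2-SVP, in electronic energy in the gas phase, raises the barrier, counted from the separated molecules, by 5.3 kcal/mol.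

Where does the step lead? The two sides differ by a reaction energy that comes to -32.9 kcal/mol in electronic energy between the separate, relaxed molecules of the two sides at ωB97M-V/def2-TZVP//B3LYP-D3(BJ)/def2-SVP in the gas phase. On the overall energy of the step, the blind forecast of -32.0 kcal/mol for the reaction energy in electronic energy between the separate, relaxed molecules of the two sides at ωB97M-V/def2-TZVP//B3LYP-D3(BJ)/def2-SVP in the gas phase proved 0.9 kcal/mol too high, which counts as a hit. The path itself has a reaction energy that comes to -25.1 kcal/mol in electronic energy between the minima at the two ends of the path at ωB97M-V/def2-TZVP//B3LYP-D3(BJ)/def2-SVP in the gas phase. The geometry's own level has a reaction energy that comes to -17.8 kcal/mol in electronic energy between the minima at the two ends of the path at B3LYP-D3(BJ)/def2-SVP in the gas phase.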